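Bonds to make and break, for later me, in `c1nc(-c2occc2)ncc1/[CH:10]=[N:9]/c1ccc(F)cc1.C1C[C@H]([N:1](C1)[C:3]1=[CH:5]COCC1)[C:6]([OH:11])=O>>Fc1ccc([NH:9][C@H:10]([C@@H:5]2COCC/[C:3]2=[N+:1]2\[C@H]([C:6]([O-:11])=O)CCC2)c2cnc(nc2)-c2ccco2)cc1`: C10-C5 forms, N9-H11 forms, H11-O11 breaks. As drawn, the step is an addition of a proline enamine to an imine.

C5 is the enamine carbon, double-bonded to C3, and C3 carries N1. C10 is the imine carbon, double-bonded to N9. H11 is the acid proton on O11 of the pyranone proline enamine, and in the product it is bonded to N9 of what was the substrate. On top of those three changes, C3-C5 turns into a single bond, N1-C3 turns into a double bond and N9-C10 becomes a single bond. The reactants carry no formal charges; the product has plus on N1 and minus on O11, both in one molecule.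

So what is "the barrier" of this one saddle point? In which kind of energy, and counted from where?

Ground rule for these notes: the zero is the separate molecules, in gas-phase electronic energy, where nothing else is named. The coordinates and energies are those of the neural network potential OrbMol v2. The calculation gives this saddle point a 3.9 kcal/mol barrier in electronic energy above the separate molecules. One starting conformer lies behind the barrier.

Low modes after Grimme, in my words: each vibration's entropy lies between that of a harmonic oscillator and that of a free rotor, nearer the rotor the softer the vibration, while zero-point energy and enthalpy stay harmonic. Free energy (298 K and 1 atm, Grimme's treatment of low modes) instead of electronic energy lifts the barrier counted from the separated molecules by 17.7 kcal/mol. The saddle point then carries a 21.6 kcal/mol barrier in free energy above the separated molecules.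

Then the zero. Two partners offer two of them: the separate molecules, or the two molecules lying together in one minimum on the reactant side. How high is the barrier with the second zero?

Recounted that way, the saddle point has a 17.2 kcal/mol barrier in electronic energy above the complex of both partners. From the partners' complex the electronic barrier is 13.3 kcal/mol higher than from the separated molecules. The free-energy version of that recount comes to a 19.0 kcal/mol barrier in free energy above the partners' complex.

Where does the step go? The step has a reaction energy that comes to 2.7 kcal/mol in electronic energy from the first minimum to the last (counted from the reactants' complex, not from the isolated molecules). The potential imitates ωB97M-V in def2-TZVPD. To agree with DFT on like steps, the energy of the saddle point was lowered by three tenths of a kcal/mol. Zero-point energy is left out of the electronic energies, and a hydrogen moves in this step.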